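What happens, bond by bond, in `O=[N+]([O-])c1ccc([C:6]#[N+:9][CH2-:2])cc1.c1coc([C:3]#[CH:7])c1>>O=[N+]([O-])c1ccc([C:6]2=[N:9][CH2:2][CH:7]=[C:3]2c2ccco2)cc1`, and how hard is that step?

Start with the first thought of a forecaster who saw only the structures: the methylene carbon C2 should be the nucleophilic end, a premise that is probably mistaken, since in a nitrile ylide that end is usually the nitrile carbon, here C6. Now read the drawing with that in mind. C2 is joined to N9, and N9 is joined to C6, which carries the nitrophenyl ring. On the other molecule, C3 carries the furan ring and C7 is the terminal alkyne carbon. Two new bonds form, C2-C7 and C6-C3. The product holds a five-membered ring.

The step drawn here, read from left to right, is a 1,3-dipolar cycloaddition of a nitrile ylide to an alkyne. Partner A is `[CH2-:2][N+:9]#[C:6]c1ccc([N+](=O)[O-])cc1`, which bears C2, C6 and N9, and partner B is `[CH:7]#[C:3]c1ccco1`, which bears C3 and C7.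

Back to the forecaster, patiently, one thought at a time. From its first premise, the forecaster reasoned that C2 should attack the unsubstituted terminal carbon C7. The forecaster thought that the furan ring should stabilise positive character arising on C3, but it mistook the sign: a nucleophile attacking C7 would build negative character on C3. The forecaster argued that the nitro group would pull electron density from C6 and make it a poorer nucleophile. The forecaster concluded that C2-C7 should be the shorter forming bond at the transition state and C6-C3 the longer one.

For the energy, the forecaster reasoned that partner A would be highly reactive and that the electronic barrier would be small. The free-energy barrier should then be set by the loss of translational and rotational entropy when two molecules combine. The forecaster inferred a value for that barrier from these two parts. The forecaster expected a strongly exergonic step, and it concluded that the transition state would be early.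

Now to what the calculation finds. In the calculation, the path runs in one stage, and the saddle point carries a single imaginary frequency of 389i cm-1. Take the two forming bonds one at a time. The optimised structure has C2-C7 measuring 2.40 Å at the transition state, and the forecast of 2.25 Å for C2-C7 came out 0.15 Å too short, which counts as a hit. For the other forming bond the geometry shows C6-C3 measuring 2.52 Å; the forecast of 2.75 Å for C6-C3 came out 0.23 Å too long. The motion across the saddle point is shared out like this: C2-C7 makes up 69% of the stretching of the two forming bonds in the imaginary mode, and C6-C3 makes up 31% of the stretching of the two forming bonds in the imaginary mode.

How far have the bonds come? For that question we need bond orders, and here the charges are IAO charges and the bond orders are of Wiberg's kind, in the IAO basis, at B3LYP-D3(BJ)/def2-SVP. The saddle point shows a C2-C7 bond order of 0.24 at the transition state and a C6-C3 bond order of 0.14. Among the bonds already present, the structure has a C3-C7 bond order of 2.56 and a C2-N9 bond order of 1.39. C2-C7 has made 24% of its change in bond order, while C6-C3 has made 13% of its change in bond order. On average the two forming bonds stand at 19% of their change in bond order, and the structure has a synchronicity of 0.73 at the transition state. As for where this saddle point lies on the path, the blind forecast that the transition state would be early holds: this is an early transition state.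

Turn now to the frontier orbitals of the separate molecules. The gap from the HOMO of partner B to the LUMO of partner A at B3LYP-D3(BJ)/def2-SVP, 3.6 eV, is smaller than the gap from the HOMO of partner A to the LUMO of partner B at B3LYP-D3(BJ)/def2-SVP, 5.1 eV. On the side of the charges, partner A has given up 0.12 e of charge at the transition state, and partner B has taken up 0.12 e of charge at the transition state.

That leaves the energies, and one convention applies to them: unless something else is named, an energy here is a free energy (harmonic, 1 atm) at ωB97X-D/def2-TZVP on geometries from B3LYP-D3(BJ)/def2-SVP in the gas phase, and a barrier is counted from the separated molecules. For the whole step the calculation gives a -76.2 kcal/mol reaction energy in free energy (harmonic, 1 atm) between the separate, relaxed molecules of the two sides at ωB97X-D/def2-TZVP//B3LYP-D3(BJ)/def2-SVP in the gas phase. Next, look at what it takes to reach the saddle point. The electronic distortion energy of partner B at B3LYP-D3(BJ)/def2-SVP in the gas phase, 5.7 kcal/mol, is smaller than that of partner A, 11.7 kcal/mol. The two partners then meet with an electronic interaction energy of -15.2 kcal/mol between the two distorted partners at the transition state at B3LYP-D3(BJ)/def2-SVP in the gas phase. The computed path has a barrier in electronic energy above the separated molecules at B3LYP-D3(BJ)/def2-SVP in the gas phase that comes to 2.1 kcal/mol. The step you asked about has a barrier in free energy (harmonic, 1 atm) above the separated molecules at ωB97X-D/def2-TZVP//B3LYP-D3(BJ)/def2-SVP in the gas phase that comes to 20.7 kcal/mol. The blind forecast of 19.0 kcal/mol for the barrier in free energy (harmonic, 1 atm) above the separated molecules at ωB97X-D/def2-TZVP//B3LYP-D3(BJ)/def2-SVP in the gas phase came out 1.7 kcal/mol too low, which counts as a hit.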